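Notes on this one, with the groups at the reacting atoms read off the drawing: `N#C[C:3]1=[C:11](C#N)[C@@:5]2(c3ccoc3)[CH:1]=[CH:9][C@@H:6]1[CH2:10][CH2:7]2>>N#C[c:3]1[c:11](C#N)[c:5](-c2ccoc2)[cH:1][cH:9][cH:6]1.[CH2:10]=[CH2:7]`.

The step drawn here, read from left to right, is a retro-Diels-Alder loss of an alkene from a bicyclooctadiene to an arene.

C5 carries a furyl group, joined through a ring carbon, and has no hydrogen. C6 carries one hydrogen. Next to them, C3 and C11 each carry a cyano group, with C11 bonded to C5 and C3 bonded to C6. C7 and C10 are methylene carbons, C7 bonded to C5 and C10 bonded to C6. C1 and C9 each carry one hydrogen, with C1 on C5 and C9 on C6.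

The left side is one molecule, `N#C[C:3]1=[C:11](C#N)[C@@:5]2(c3ccoc3)[CH:1]=[CH:9][C@@H:6]1[CH2:10][CH2:7]2`. C5 and C6 are its bridgeheads, and three two-carbon bridges run between them: C11-C3 and C9-C1, both drawn double, and the saturated C10-C7. Any two bridges make a ring of six atoms.

The right side is two molecules. `N#C[c:3]1[cH:6][cH:9][cH:1][c:5](-c2ccoc2)[c:11]1C#N` is a benzene ring with C3, C11, C5, C1, C9 and C6 in that order around it, the two cyano groups on neighbouring carbons and the furyl group on the carbon beside them. `[CH2:10]=[CH2:7]` is ethene, made of C7 and C10.

Two bonds break: C5-C7 and C6-C10. No pair of atoms unbonded on the left is bonded on the right. C10-C7 rises to a double bond. C11-C3 and C9-C1 become bonds of the benzene ring, and so do C5-C11, C5-C1, C3-C6 and C6-C9, all four drawn single on the left.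

All energies are electronic energies in the gas phase; only the level of the energy changes: the geometries are those of B3LYP-D3(BJ)/def2-SVP; a reaction energy is the difference between the separate, relaxed molecules of the two sides.

For this step the calculation gives a reaction energy of -1.2 kcal/mol at B3LYP-D3(BJ)/def2-SVP and of 3.5 kcal/mol at ωB97M-V/def2-TZVP; the shift is +4.7 kcal/mol; so the reaction energy changes sign with the level.

For this class (149 counted steps), the same change of level shifts the reaction energy by +3.6 kcal/mol in the median, by +2.4 kcal/mol to +5.3 kcal/mol in eight of ten; among those counted, this step lies inside that span.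

With a further step of this class in hand, its reaction energy at B3LYP-D3(BJ)/def2-SVP plus 3.6 kcal/mol stands for the one at ωB97M-V/def2-TZVP; the margin is 1.7 kcal/mol, as far as that span reaches from the median; it is the shift's spread that the margin measures: how near either level comes to the true value is another matter.

Applied to this step, the rule turns -1.2 kcal/mol into 2.4 kcal/mol (plus 3.6 kcal/mol); the value computed at ωB97M-V/def2-TZVP is 3.5 kcal/mol; the difference, 1.1 kcal/mol, is inside the margin.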